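What happens to the bonds when trimethylsilyl azide meets chloroacetylene, and how far does the barrier depend on the way it is calculated?

Start with the groups on the reacting atoms, as the drawing has them: `C[Si](C)(C)[N:5]=[N+:8]=[N-:2].Cl[C:6]#[CH:4]>>C[Si](C)(C)[n:5]1[n:8][n:2][cH:4][c:6]1Cl`. As drawn, from left to right, this step is a 1,3-dipolar cycloaddition of an azide to an alkyne.

Take the azide atom by atom. It is a chain of three nitrogen atoms. N5, at one end of the chain, carries the trimethylsilyl group, a silicon atom with three methyl groups on it. N8 is the middle atom, has the formal positive charge and bears no group. N2, at the other end, has the formal negative charge and also bears no group. As drawn, a double bond joins N5 to N8, and another joins N8 to N2.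

Now the alkyne. Its two carbon atoms, C6 and C4, are joined by a triple bond. C6 bears the chlorine atom and C4 bears a hydrogen atom.

Next, pair the ends of the two molecules. N5-C6 forms, and this new bond joins the nitrogen that carries the silyl group to the carbon that carries the chlorine. N2-C4 forms at the other end, joining the unsubstituted end of the azide to the carbon that carries the hydrogen. Those are the two new bonds, and nothing breaks outright. The three bonds already present stay in place with a new role: N5-N8 and N8-N2, double in the azide, and C6-C4, triple in the alkyne, are all ring bonds in the product.

What is new in the product is a five-membered ring of three nitrogen and two carbon atoms, with the silyl group on N5 and the chlorine on the neighbouring C6.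

Gas phase, electronic energies, barriers from the separated molecules; the geometries come from B3LYP-D3(BJ)/def2-SVP. Between B3LYP-D3(BJ)/def2-SVP and B3LYP-D3(BJ)/def2-TZVP this step's barrier moves by +4.7 kcal/mol: from 15.5 kcal/mol to 20.2 kcal/mol. Its class, 125 steps computed alike, has a median of +3.6 kcal/mol for that change, with eight of ten from +3.0 kcal/mol to +4.8 kcal/mol: this step lies inside that span. A next step of this class computed alike: its barrier at B3LYP-D3(BJ)/def2-SVP plus the class's median, give or take 1.2 kcal/mol, is what to expect at B3LYP-D3(BJ)/def2-TZVP: it held in eight of ten or more of these steps. Tried on this step: 19.1 kcal/mol expected, 20.2 kcal/mol found at B3LYP-D3(BJ)/def2-TZVP: off by 1.1 kcal/mol, inside the allowance.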